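Note to self, reading the reactant `CC(=O)[C:2](/[CH:7]=[CH:4]\[CH:9]=[CH2:5])=[CH2:8]` from the drawing: an acetyl group sits on C2, and it is the only substituent in the molecule. C2 is a reacting atom, and it also carries C8, a methylene end with two hydrogens. On its other side C2 is joined to C7. The chain then runs on through C4 and C9, each of these three carbons with one hydrogen, and stops at C5, a second methylene end with two hydrogens. Neither end carbon bears a group of its own, and the acetyl group stands directly next to C8. So the open chain has six carbons, and double bonds alternate with single bonds along it. The middle double bond is drawn cis, with C2 and C9 on the same side of it.

Now what happens at those atoms. The two methylene ends join: C5-C8 forms, and this is the only new bond, which closes the chain on itself. No bond breaks. The double bonds shift round the chain instead. C2-C8 drops to a single bond, C4-C7 drops to a single bond, and C5-C9 drops to a single bond. C7-C2 rises to a double bond, and C9-C4 rises to a double bond.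

The product is `CC(=O)C1=CC=CCC1`, a six-membered all-carbon ring with two double bonds in it. Going round with labels, as in `CC(=O)[C:2]1=[CH:7][CH:4]=[CH:9][CH2:5][CH2:8]1`: C2, C7, C4, C9, C5, C8, and back to C2. The acetyl group stays on C2, which is now a ring carbon with no hydrogen. The old methylene ends, C5 and C8, are now neighbouring ring methylene carbons, and C8 is bonded to the acetyl-bearing carbon. C7, C4 and C9 keep one hydrogen each.

This reaction's class has a card, which rests on 39 reactions of our own computing; each is, as drawn, a 6 pi electrocyclic ring closure, and has a path that joins its two ends; all of them start from a 2-substituted hexatriene. A barrier counts from the minimum at the reactant end of the path; all energies are electronic, at ωB97M-V/def2-TZVP//B3LYP-D3(BJ)/def2-SVP in the gas phase. Eight of ten barriers of the card lie between 21.2 kcal/mol and 24.1 kcal/mol; the median is 22.8 kcal/mol. The card's test on itself: each member is left out in turn and given the median of the others; the mean absolute error is 1.0 kcal/mol, and 90% of the estimates lie within two kcal/mol. Left out in its turn, this reaction is given 22.9 kcal/mol. The calculation gives a barrier of 22.8 kcal/mol. Among the card's barriers this one lies inside the span that holds eight of ten. The estimate came out 0.1 kcal/mol too high, a miss smaller than the card's mean error of 1.0 kcal/mol. At the saddle point, C5-C8 measures 2.27 Å to 2.29 Å in eight of ten of the card's reactions, 2.28 Å by the card's estimate and 2.29 Å in the calculation. The saddle point is early, judged by how far the bond changes have come.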